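`C[O:7][C:9]Cl.C[SiH:3](C)C`

What has to be known before a barrier means anything? Start with the drawing. C9 carries a chlorine and O7, and O7 carries a methyl group; Si3 carries three methyl groups and H3. The step as drawn is `C[O:7][C:9]Cl.C[SiH:3](C)C>>C[O:7][C@H:9](Cl)[Si:3](C)(C)C`. As drawn, from left to right, this step is an insertion of a singlet carbene into the Si-H bond of a hydrosilane. C9-Si3 forms, C9-H3 forms and Si3-H3 breaks.

How high is the saddle point between these two ends? Which kind of energy is meant, and from which zero does the count begin? Each of these has to be pinned down before any single figure can be trusted. Unless something else is named, an energy here is an electronic energy at ωB97M-V/def2-TZVP on geometries from B3LYP-D3(BJ)/def2-SVP in the gas phase, and a barrier is counted from the separated molecules. On those terms the calculation finds a barrier of 8.6 kcal/mol in electronic energy above the separated molecules at ωB97M-V/def2-TZVP//B3LYP-D3(BJ)/def2-SVP in the gas phase.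

What happens once the vibrations enter? With zero-point energy the step has a barrier of 9.2 kcal/mol in electronic energy with zero-point energy above the separated molecules at ωB97M-V/def2-TZVP//B3LYP-D3(BJ)/def2-SVP in the gas phase. Enthalpy is the next question, and its answer is a barrier of 8.9 kcal/mol in enthalpy above the separated molecules at ωB97M-V/def2-TZVP//B3LYP-D3(BJ)/def2-SVP in the gas phase. What does free energy make of the same saddle point? Here the computed value is a barrier of 20.6 kcal/mol in free energy (harmonic, 1 atm) above the separated molecules at ωB97M-V/def2-TZVP//B3LYP-D3(BJ)/def2-SVP in the gas phase. How much hangs on the treatment of the low modes? That choice brings a barrier of 21.2 kcal/mol in free energy (low modes after Grimme, 1 atm) above the separated molecules at ωB97M-V/def2-TZVP//B3LYP-D3(BJ)/def2-SVP in the gas phase. The standard state names the reference at which each species is counted: a fixed pressure for a gas, a fixed concentration for a dissolved molecule. With that second reference the step has a barrier of 19.3 kcal/mol in free energy (low modes after Grimme, 1 M) above the separated molecules at ωB97M-V/def2-TZVP//B3LYP-D3(BJ)/def2-SVP in the gas phase. The harmonic counterpart is a barrier of 18.7 kcal/mol in free energy (harmonic, 1 M) above the separated molecules at ωB97M-V/def2-TZVP//B3LYP-D3(BJ)/def2-SVP in the gas phase.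

One question remains: where does the count start? The path itself begins at the complex of the two partners, a second zero beside the separated molecules. From there the step has a barrier of 12.0 kcal/mol in electronic energy above the complex of the two partners at ωB97M-V/def2-TZVP//B3LYP-D3(BJ)/def2-SVP in the gas phase. The matching free-energy figure is a barrier of 13.3 kcal/mol in free energy (low modes after Grimme, 1 M) above the complex of the two partners at ωB97M-V/def2-TZVP//B3LYP-D3(BJ)/def2-SVP in the gas phase. How far apart do the two zeros lie? Counted from the complex of the two partners the barrier in electronic energy at B3LYP-D3(BJ)/def2-SVP in the gas phase is 5.1 kcal/mol higher than counted from the separated molecules. One caution: in a basis of this size each partner borrows the other's basis functions once the two are close, which lowers the complex and the transition state by a few kcal/mol against the separated molecules (basis-set superposition).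

Where does the step lead? The step ends with a reaction energy of -59.9 kcal/mol in electronic energy between the minima at the two ends of the path at ωB97M-V/def2-TZVP//B3LYP-D3(BJ)/def2-SVP in the gas phase. The path also shows a reaction energy of -60.8 kcal/mol in electronic energy between the minima at the two ends of the path at B3LYP-D3(BJ)/def2-SVP in the gas phase.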